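Let us start with what the forecaster had on the board: the structures, the bonds that change, the level and the medium, while every number of the calculation stayed hidden from it. The reaction as drawn is `O=[CH:4][C:9](O)(O)[OH:3]>>O[C:9](O)=[O:3].O=[CH2:4]`. On the left, C9 bears O3 and two other hydroxyl groups, and it is joined to the aldehyde carbon C4. Reading across the arrow, C4-H3 forms, O3-H3 breaks, C9-C4 breaks, and C9-O3 rises to a double bond. The atoms C4, C9, O3 and H3 make up a ring of four atoms at the transition state.

The forecaster judged that four electrons moving around such a ring would be poorly matched in orbital terms and costly. It reasoned that the two other hydroxyl groups on C9 would stabilise the new pi bond to O3, and that C4 would receive the hydrogen along with the departing electron pair. The forecaster concluded that the barrier would lie beneath that of a bare hydroxyl-to-carbon hydrogen shift and above those of polar steps. The forecaster pictured H3 roughly midway between O3 and C4. H3 should sit somewhat nearer O3, since the forecaster thought of the oxygen-hydrogen bond as the shorter and stronger one. The forecaster judged that a strongly exothermic step would be offset by the need to lengthen a carbon-carbon bond before the hydrogen could cross. It concluded that the transition state would be central.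

Now we turn to the calculation, with one convention for the whole board: the level is ωB97M-V/def2-TZVP//B3LYP-D3(BJ)/def2-SVP in the gas phase and the energies are given in electronic energy, unless something else is named; a barrier is counted from the minimum at the reactant end of the path. The saddle point on this path has a single imaginary frequency of 1801i cm-1, and the path has a single stage. For the step as a whole we write down a reaction energy in electronic energy between the minima at the two ends of the path at ωB97M-V/def2-TZVP//B3LYP-D3(BJ)/def2-SVP in the gas phase that comes to -11.6 kcal/mol. Next we ask how high the saddle point stands. The barrier in electronic energy above the minimum at the reactant end of the path in the gas phase, always with the saddle point and the minima on both sides as optimised at B3LYP-D3(BJ)/def2-SVP, comes to 89.8 kcal/mol at B3LYP-D3(BJ)/def2-SVP, 98.0 kcal/mol at M06-2X/def2-TZVP and 96.0 kcal/mol at ωB97M-V/def2-TZVP. The blind forecast of 48.0 kcal/mol for the barrier in electronic energy above the minimum at the reactant end of the path at ωB97M-V/def2-TZVP//B3LYP-D3(BJ)/def2-SVP in the gas phase came out 48.0 kcal/mol too low.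

Let us draw the atoms in place, beginning with the bond that H3 leaves. The optimised structures have O3-H3 measuring 0.97 Å at the reactant end of the path and O3-H3 measuring 1.48 Å at the transition state. The forecast of 1.25 Å for O3-H3 came out 0.23 Å too short. Now we take the bond H3 is heading for: the path ends with C4-H3 measuring 1.12 Å at the product end of the path, and the saddle point has C4-H3 measuring 1.27 Å at the transition state. The forecast of 1.35 Å for C4-H3 came out 0.08 Å too long, which counts as a hit. Between the two carbons, the calculation has C9-C4 measuring 1.54 Å at the reactant end of the path and C9-C4 measuring 1.68 Å at the transition state.

Lengths alone leave us asking how far each bond has come, and for that we need a measure: by bond order is meant the Wiberg bond order in the IAO basis, by charge the IAO charge, at B3LYP-D3(BJ)/def2-SVP. The saddle point carries C4-H3 with a bond order of 0.54 at the transition state, O3-H3 with a bond order of 0.26 and C9-C4 with a bond order of 0.63. The remaining bond on the board is C9-O3 with a bond order of 1.10.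

We can also follow the atoms themselves. The hydrogen in transit starts with a charge of 0.35 e on H3 at the reactant end of the path and arrives at a charge of 0.22 e on H3 at the transition state. The carbon receiving it has a charge of 0.24 e on C4 at the reactant end of the path and then a charge of 0.07 e on C4 at the transition state. The oxygen it leaves has a charge of -0.53 e on O3 at the reactant end of the path and then a charge of -0.35 e on O3 at the transition state.

What does the motion across the saddle look like? Of the stretching of the three forming and breaking bonds in the imaginary mode, O3-H3 makes up 70%. Of the stretching of the three forming and breaking bonds in the imaginary mode, C9-C4 makes up 4%.

Let us put the bonds on one scale. O3-H3 has covered 70% of the way to its product bond order at the transition state, while C4-H3 has covered 59% of the way to its product bond order. C9-C4 has covered 29% of the way to its product bond order. Along the path C9-C4 lags behind C4-H3, and along the path C9-C4 lags behind O3-H3. On average the three forming and breaking bonds stand at 53% of their change in bond order at the transition state. The blind forecast that the transition state would be central holds: the saddle point is central.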